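The amine `C[CH2:5]N(C)C(C)O` carries three groups on its nitrogen: a methyl group, a carbon that bears a hydroxyl and a methyl group, and an ethyl group. The reacting carbon C5 is the methylene carbon of that ethyl group. It is bonded to the nitrogen, to a methyl group and to two hydrogen atoms, one of which is H5. The second molecule is carbon monoxide, `[C-:6]#[O+:1]`, drawn with a formal negative charge on C6 and a formal positive charge on O1. In the product `CC(O)N(C)[CH:5](C)[CH:6]=[O:1]` the carbon C6 stands between C5 and H5 as the carbon of an aldehyde group, while the nitrogen, the hydroxyl-bearing carbon and all methyl groups are as they were. The labelled equation is `[C-:6]#[O+:1].CC(O)N(C)[CH2:5]C>>CC(O)N(C)[CH:5](C)[CH:6]=[O:1]`.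

Three bonds are redrawn. C5-H5 breaks. C6-H5 forms, and C5-C6 forms as well. The atoms C5, H5 and C6 are therefore the only members of the reacting ring, a ring of three atoms at the transition state. The carbon-oxygen link C6-O1 is drawn triple in carbon monoxide and double in the aldehyde.

Several things are left open by the drawings. How many stages does the path have? Where on it does the transition state lie? How far has each of the three bonds come there? How high is the climb?

Two conventions are needed to follow the path. For every statement on the degree of bonding, by bond order is meant the Wiberg bond order in the IAO basis. For the energies, barriers are counted from the complex of the two partners; unless something else is named they are given in electronic energy, in the gas phase, at B3LYP-D3(BJ)/def2-SVP.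

On the number of stages, the calculation gives a plain result: the path has a single stage. The place to look at next is the top of the profile, where the hydrogen H5 sits between its old partner C5 and its new partner C6, and where the distance from C5 to C6 tells how much of the carbon skeleton of the aldehyde is already there. According to the calculation, 69% into the stretch of the path in which the bonds change, the electronic energy at B3LYP-D3(BJ)/def2-SVP in the gas phase stands at 75.4 kcal/mol above the complex of the two partners; C6-H5 is 1.11 Å long (bond order 0.80), C5-C6 is 2.17 Å long (0.61), C5-H5 is 1.68 Å long (0.08). This point is the saddle point itself, and judged by how far the bond changes have come, the transition state is late.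

Which of the three bonds has come how far at this geometry? For the transfer of the hydrogen, C5-H5 and C6-H5 are about equally far along at the transition state. Set against the new carbon-carbon link, C6-H5 is further along than C5-C6 at the transition state, and C5-H5 is further along than C5-C6 at the transition state.

Beyond the saddle point the thing to watch is C5-C6, together with the distance that H5 has put between itself and C5. Near the product end of the path the calculation finds that 96% into the stretch of the path in which the bonds change, the electronic energy at B3LYP-D3(BJ)/def2-SVP in the gas phase stands at 14.0 kcal/mol above the complex of the two partners; C6-H5 is 1.13 Å long (bond order 0.89), C5-C6 is 1.89 Å long (0.80), C5-H5 is 2.45 Å long (0.02).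

There remains the height of the climb. The path's own level yields a barrier of 75.4 kcal/mol in electronic energy above the complex of the two partners at B3LYP-D3(BJ)/def2-SVP in the gas phase. A single-point energy on the same geometries yields a barrier of 85.0 kcal/mol in electronic energy above the complex of the two partners at ωB97M-V/def2-TZVP//B3LYP-D3(BJ)/def2-SVP in the gas phase.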